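Let us look at what sits around the reacting atoms in `FC(F)[CH2:1][OH:6].C[C:7](CC(F)F)=[O:3]>>FC(F)[CH:1]=[O:6].C[C@H:7](CC(F)F)[OH:3]`. C1 carries a difluoromethyl group, H1 and the oxygen O6, and O6 holds H6. C7 is the carbonyl carbon of the ketone, with O3 as its carbonyl oxygen. It carries a methyl group and a methylene that leads on to a second difluoromethyl group.

The step drawn here, read from left to right, is an uncatalysed transfer of two hydrogens from an alcohol to a carbonyl group. The drawing has two new bonds, H1-C7 and H6-O3, and two that break, H1-C1 and O6-H6. C1-O6 rises to a double bond and C7-O3 drops to a single bond.

From the structures alone, one would expect an uphill step. The forecaster reasoned that making the aldehyde from a primary alcohol would cost more than making the secondary alcohol from the ketone returns, because two alkyl groups should stabilise a ketone carbonyl better than one stabilises an aldehyde carbonyl. It reasoned that the difluoromethyl group on C1 should destabilise the aldehyde, and that the group in the ketone partner should matter less. The forecaster thought the transfer between two carbons with no metal or base would need a cyclic transition state with partial charges on both carbons. It reasoned that the difluoromethyl group on C1 should make H1 less hydridic and push the barrier higher. It expected the uphill reaction energy to add a little to that.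

Now we need a convention for the numbers: here the level is ωB97M-V/def2-TZVP//B3LYP-D3(BJ)/def2-SVP in the gas phase, energies are told in electronic energy and a barrier is measured from the separated molecules, save where something else is named. The calculation gives a 33.5 kcal/mol barrier in electronic energy above the separated molecules at ωB97M-V/def2-TZVP//B3LYP-D3(BJ)/def2-SVP in the gas phase. On the height of the saddle point, the blind forecast of 42.0 kcal/mol for the barrier in electronic energy above the separated molecules at ωB97M-V/def2-TZVP//B3LYP-D3(BJ)/def2-SVP in the gas phase lies 8.5 kcal/mol over the calculated value.

Where do we count from? We can take the separated molecules or the complex that the two partners form. Counting from that complex, we have a 42.1 kcal/mol barrier in electronic energy above the complex of the two partners at ωB97M-V/def2-TZVP//B3LYP-D3(BJ)/def2-SVP in the gas phase. We can also read the gap between the two zeros at the geometry's own level. Counted from the complex of the two partners the barrier in electronic energy at B3LYP-D3(BJ)/def2-SVP in the gas phase is 13.0 kcal/mol higher than counted from the separated molecules. One caution: in a basis of this size each partner borrows the other's basis functions once the two are close, which lowers the complex and the transition state by a few kcal/mol against the separated molecules (basis-set superposition).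

Now we keep the geometries and change the level. Side by side, the barrier in electronic energy above the separated molecules in the gas phase, always with the saddle point and the minima on both sides as optimised at B3LYP-D3(BJ)/def2-SVP, comes to 22.4 kcal/mol at B3LYP-D3(BJ)/def2-SVP, 31.7 kcal/mol at B3LYP/6-31G(d), 30.2 kcal/mol at B3LYP-D3(BJ)/def2-TZVP and 33.5 kcal/mol at ωB97M-V/def2-TZVP. Let us take the shifts one at a time. In electronic energy in the gas phase, the change from B3LYP-D3(BJ)/def2-SVP to B3LYP/6-31G(d)//B3LYP-D3(BJ)/def2-SVP raises the barrier, counted from the separated molecules, by 9.3 kcal/mol. In electronic energy in the gas phase, the change from B3LYP-D3(BJ)/def2-SVP to B3LYP-D3(BJ)/def2-TZVP//B3LYP-D3(BJ)/def2-SVP raises the barrier, counted from the separated molecules, by 7.8 kcal/mol.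

Last come the continuum media. Toluene goes on the board first: the barrier, counted from the separated molecules, rises by 1.9 kcal/mol on the way from the gas phase into a conductor-like polarizable continuum model of toluene, at B3LYP-D3(BJ)/def2-SVP, in electronic energy, and the barrier, counted from the separated molecules, rises by 1.7 kcal/mol on the way from the gas phase into the SMD (solvation model based on density) continuum model of toluene, at B3LYP-D3(BJ)/def2-SVP, in electronic energy. Acetonitrile goes next to it: the barrier, counted from the separated molecules, rises by 3.3 kcal/mol on the way from the gas phase into a conductor-like polarizable continuum model of acetonitrile, at B3LYP-D3(BJ)/def2-SVP, in electronic energy, and the barrier, counted from the separated molecules, rises by 2.8 kcal/mol on the way from the gas phase into the SMD (solvation model based on density) continuum model of acetonitrile, at B3LYP-D3(BJ)/def2-SVP, in electronic energy.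

Where does the step lead? We find a reaction energy of 10.1 kcal/mol in electronic energy between the separate, relaxed molecules of the two sides at ωB97M-V/def2-TZVP//B3LYP-D3(BJ)/def2-SVP in the gas phase. We get a reaction energy of 13.5 kcal/mol in electronic energy between the minima at the two ends of the path at ωB97M-V/def2-TZVP//B3LYP-D3(BJ)/def2-SVP in the gas phase. We also have a reaction energy of 13.3 kcal/mol in electronic energy between the minima at the two ends of the path at B3LYP-D3(BJ)/def2-SVP in the gas phase. The blind forecast of 6.0 kcal/mol for the reaction energy in electronic energy between the separate, relaxed molecules of the two sides at ωB97M-V/def2-TZVP//B3LYP-D3(BJ)/def2-SVP in the gas phase lies 4.1 kcal/mol under the calculated value.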